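The forecaster sees the structures and the bonds that change, and it sees no number of the calculation. We put the same drawing on the board: `C(C[N:1](CCCN(C)C)CCC[CH2:5][Br:2])(F)=C1CCCC1>>[CH2:5]1[N+:1](CCC1)(CCCN(C)C)CC(F)=C1CCCC1.[Br-:2]`. Let us read it slowly. N1 carries three groups: a three-carbon chain ending in the dimethylamino group, a methylene joined to a fluorine-bearing alkene carbon, and a four-carbon chain with Br2 on its terminal carbon, C5. The far carbon of the alkene belongs to a five-membered carbon ring. In the product, N1 bears a formal positive charge and is bonded to C5, and bromide is a separate anion. The product holds a new five-membered ring. So N1-C5 forms and C5-Br2 breaks. The reaction is a cyclisation in which an amine displaces bromide from its own chain.

What would somebody make of this with no computer at hand? The forecaster reasoned that a neutral molecule giving a cation and an anion would have to pay for the charge separation. It thought this would be the main cost, with only the molecule itself to support the charge. It expected some relief from the alkyl groups on N1, which were thought to carry positive charge well. It expected the fluorinated group to reduce the nucleophilicity of N1 slightly. The forecaster judged the tether helpful for closing the ring, and it expected the arrangement at C5 to bend away from linear. The forecaster judged bromide a good leaving group, and it expected the ion pair to stay tightly bound. The forecaster concluded that these terms would come to one figure for the barrier. It argued that poorly supported charge separation should make the transition state late. It pictured C5-Br2 stretched well beyond its normal length, and it pictured N1-C5 fairly advanced toward its length in the product.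

Now to the calculation. The coordinates and energies were taken from OrbMol v2, which is a neural network potential. For everything that comes next, numbers mean gas-phase electronic energy, measured from the minimum at the start of the path, except where stated.

How high is the step? The calculation shows a barrier of 24.1 kcal/mol. The blind forecast of 23.0 kcal/mol for the barrier lay 1.1 kcal/mol too low. For the step as a whole we have a -4.9 kcal/mol reaction energy, from start to end of the path, where the products stay together as an ion pair. The barrier rests on a single initial conformer.

Wiberg bond orders are those of GFN2-xTB. How far have the two bonds changed at the transition state? The optimised structure shows a bond order of 0.31 for N1-C5 at the transition state and a bond order of 0.56 for C5-Br2. By these bond orders, the transition state lies earlier than the forecaster expected.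

Then the distances, with the carbon-bromine bond to begin. In the computed geometries we have C5-Br2 of length 1.95 Å in the path's first minimum and C5-Br2 at 2.50 Å in the transition structure. The guess of 2.58 Å for C5-Br2 came out 0.08 Å too long. Across on the nitrogen side, the structures give N1-C5 of length 2.07 Å in the transition state and N1-C5 at 1.51 Å at the product end. The blind guess of 2.02 Å for N1-C5 in the transition structure ended up 0.05 Å too short. The potential aims to copy ωB97M-V in def2-TZVPD.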